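Which bonds have to be made and which broken in `C[Se@@:6]([CH2:2][C:4](c1ccccc1F)=[CH2:5])=[O:8]>>C[Se:6][O:8][CH2:5][C:4](c1ccccc1F)=[CH2:2]`?

One bond has to be made, C5-O8, and one has to be broken, C2-Se6. As drawn, from left to right, this step is a [2,3]-sigmatropic rearrangement of an allylic sulfoxide or selenoxide (the Mislow-Evans type).

Now take the reactant `[CH2:5]=[C:4]([CH2:2][Se@:6](C)=[O:8])c1ccccc1F` atom by atom. Selenium, Se6, carries three groups: a methyl group, the oxygen O8 on a double bond, and the methylene carbon C2. Se6 is drawn with a defined configuration, so it is a stereocentre in the reactant. O8 is bonded to selenium alone. C2 links selenium to C4, the inner carbon of the alkene. C4 bears the aryl group, a six-membered benzene ring with a fluorine on the ring carbon next to the point of attachment. The double bond joins C4 to C5, the bare methylene end, which carries two hydrogens and nothing else.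

Follow the chain from oxygen: O8, Se6, C2, C4, C5. These atoms carry every change, and at the saddle point the reacting atoms form a ring of five atoms. Beside the new bond and the lost one, three bonds change order as drawn. C4-C2 rises to a double bond. C5-C4 drops to a single bond. Se6-O8 drops to a single bond.

In the product `[CH2:2]=[C:4]([CH2:5][O:8][Se:6]C)c1ccccc1F`, O8 stands between Se6 and C5, selenium bears only its methyl group and O8, and C2 is the new bare methylene end.

The geometries come from B3LYP-D3(BJ)/def2-SVP; the barriers, electronic energies in the gas phase, count from the reactant at its lowest located minimum. 18.1 kcal/mol at M06-2X/def2-TZVP, 18.3 kcal/mol at ωB97M-V/def2-TZVP: this step's barrier moves by +0.2 kcal/mol between the two. For that change the class's median is +0.4 kcal/mol over 63 steps computed alike; eight of ten lie between -0.3 kcal/mol and +1.0 kcal/mol; this step lies inside that span. The class's median move, +0.4 kcal/mol, is small: what counts on a next step of this class computed alike is the allowance: the barrier at M06-2X/def2-TZVP with the median added came within 0.7 kcal/mol of the barrier at ωB97M-V/def2-TZVP in eight of ten or more of these steps. For this step too the sum came within the allowance: 18.5 kcal/mol, 0.2 kcal/mol from its barrier at ωB97M-V/def2-TZVP; without the median added the miss is 0.2 kcal/mol; this step is one of the 63 steps counted.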